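`N#CC[N:6]=[N+:2]=[N-:8].CO[C:3](C)=[CH2:9]`

I start with the ring. Five atoms take part at the saddle point: N6, N2 and N8 of the azide, C3 and C9 of the alkene. I write them in a circle: N6, N2, N8, C3, C9, and back to N6. That is the ring in which all the bonds change.

Now the molecules. The azide is `N#CC[N:6]=[N+:2]=[N-:8]`. N6 carries the cyanomethyl group, N2 is the middle nitrogen with the positive formal charge, N8 is the terminal nitrogen with the negative one. The alkene is `CO[C:3](C)=[CH2:9]`. C3 carries the methoxy group and a methyl group. C9 is the methylene end.

Which ends meet? I read the product, `CO[C@:3]1(C)[N:8]=[N:2][N:6](CC#N)[CH2:9]1`. N6 is joined to C9, so N6-C9 forms. N8 is joined to C3, so N8-C3 forms. Two bonds form and none breaks. C9-C3 drops to a single bond. N6-N2 drops to a single bond as well. The formal charges on N2 and N8 are gone in the product. C3 now holds four different neighbours and is a stereocentre.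

The structures are settled. The saddle point and the minima on both sides were optimised at B3LYP-D3(BJ)/def2-SVP, and every other level is a single point on those geometries.

My questions are these. How high is the barrier at the level of the geometries? What does each of the other levels make of the same climb? What energy does the ring closure give back?

I fix the convention before any energy: unless something else is named, an energy here is an electronic energy at B3LYP-D3(BJ)/def2-SVP in the gas phase, and a barrier is counted from the separated molecules.

The barriers come next, and I take the levels one by one. In the calculation, on the geometries optimised at B3LYP-D3(BJ)/def2-SVP, the saddle point's and those of the minima on both sides, the barrier in electronic energy above the separated molecules in the gas phase comes to 18.5 kcal/mol at B3LYP-D3(BJ)/def2-SVP, 16.7 kcal/mol at B3LYP-D3(BJ)/6-31G(d), 27.8 kcal/mol at M06-2X/def2-TZVP and 25.4 kcal/mol at ωB97M-V/def2-TZVP.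

Now the reaction energies, in the same order. At the level of the geometries I find a reaction energy in electronic energy between the separate, relaxed molecules of the two sides at B3LYP-D3(BJ)/def2-SVP in the gas phase that comes to -28.3 kcal/mol. With the other basis set the calculation gives a reaction energy in electronic energy between the separate, relaxed molecules of the two sides at B3LYP-D3(BJ)/6-31G(d)//B3LYP-D3(BJ)/def2-SVP in the gas phase that comes to -30.6 kcal/mol. The third entry is a reaction energy in electronic energy between the separate, relaxed molecules of the two sides at M06-2X/def2-TZVP//B3LYP-D3(BJ)/def2-SVP in the gas phase that comes to -27.9 kcal/mol. The fourth is a reaction energy in electronic energy between the separate, relaxed molecules of the two sides at ωB97M-V/def2-TZVP//B3LYP-D3(BJ)/def2-SVP in the gas phase that comes to -31.3 kcal/mol.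

Now the shifts of the barrier against the geometries' own level. I keep the order. For the change of basis set, going from B3LYP-D3(BJ)/def2-SVP to B3LYP-D3(BJ)/6-31G(d)//B3LYP-D3(BJ)/def2-SVP, in electronic energy in the gas phase, lowers the barrier, counted from the separated molecules, by 1.8 kcal/mol. Next, going from B3LYP-D3(BJ)/def2-SVP to M06-2X/def2-TZVP//B3LYP-D3(BJ)/def2-SVP, in electronic energy in the gas phase, raises the barrier, counted from the separated molecules, by 9.3 kcal/mol. Then the remaining level: going from B3LYP-D3(BJ)/def2-SVP to ωB97M-V/def2-TZVP//B3LYP-D3(BJ)/def2-SVP, in electronic energy in the gas phase, raises the barrier, counted from the separated molecules, by 7.0 kcal/mol.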